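Which bonds does `[N-:4]=[N+:9]=[O:2].COC(=O)CC[C:8]#[CH:1]>>COC(=O)CC[c:8]1[n:4][n:9][o:2][cH:1]1` make and break, and what does the calculation say of the barrier of this step? As drawn, from left to right, this step is a 1,3-dipolar cycloaddition of nitrous oxide to an alkyne. Two bonds have to be made, O2-C1 and N4-C8, and no bond is drawn as broken outright: O2-N9, N9-N4 and C1-C8 remain as bonds of the new ring. Nitrous oxide is drawn as an unbranched chain of three atoms, with double bonds O2-N9 and N9-N4. N9 bears a formal positive charge, N4 bears a formal negative charge, and O2 is uncharged. The alkyne is a methyl ester in which C1 and C8 share the triple bond. C1 bears a hydrogen atom. C8 bears a chain of two methylene groups that ends in the ester group. O2 bonds to the hydrogen-bearing C1, and N4 bonds to C8, the carbon that bears the chain. The product is a five-membered ring of C8, N4, N9, O2 and C1, drawn with formal charges on neither nitrogen. A solvent model enters by single points alone, on the geometries optimised in the gas phase; barriers are told in electronic energy, at B3LYP-D3(BJ)/def2-SVP; the zero of every barrier is the separated molecules. From the gas phase to a conductor-like polarizable continuum model of acetonitrile this step's barrier goes from 23.2 kcal/mol to 25.0 kcal/mol: a change of +1.8 kcal/mol. Among the steps counted for the class, 99 in all, the shift of the barrier has +1.7 kcal/mol as its median and +1.3 kcal/mol to +2.3 kcal/mol as the span of eight in ten; this step, itself counted, lies within that span. If a further step of this class is in question, the estimate of the barrier in the conductor-like model of acetonitrile is the value in the gas phase plus 1.7 kcal/mol; the margin that goes with the estimate is 0.6 kcal/mol, the farthest that the span runs from its median; no error of a continuum model is in that margin, only the spread of the shift. Carried out on this step, the rule gives 23.2 kcal/mol plus 1.7 kcal/mol, that is 24.9 kcal/mol; in the conductor-like model of acetonitrile the calculation finds 25.0 kcal/mol, a distance of 0.1 kcal/mol, inside the margin; without the 1.7 kcal/mol of the rule the gap is 1.8 kcal/mol.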